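Two bonds have to change in `C/[C:1](=[N:4]\c1cccc(F)c1)[O:7][c:8]1ccccc1>>C[C:1]([N:4](c1cccc(F)c1)[c:8]1ccccc1)=[O:7]`: C8-N4 forms and C8-O7 breaks. C8 is the ring carbon of the phenyl group, which leaves O7 and ends up on N4, the nitrogen that already bears the fluorophenyl group. Along the chain O7-C1-N4 the drawing changes as well: O7-C1 rises to a double bond, and C1-N4 drops to a single bond.

As drawn, from left to right, this step is a Chapman rearrangement.

The saddle point and the minima on both sides were optimised at B3LYP-D3(BJ)/def2-SVP, and each other level named below is a single point on those structures. The level is B3LYP-D3(BJ)/def2-SVP in the gas phase and the energies are given in electronic energy, unless something else is named; a barrier is counted from the reactant at its lowest located minimum.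

How high is the saddle point at the level that located it? Here the calculation finds a 42.1 kcal/mol barrier in electronic energy above the reactant at its lowest located minimum at B3LYP-D3(BJ)/def2-SVP in the gas phase.

What do the other levels give for this saddle point? The single point that keeps the functional and changes the basis set yields a 41.7 kcal/mol barrier in electronic energy above the reactant at its lowest located minimum at B3LYP-D3(BJ)/def2-TZVP//B3LYP-D3(BJ)/def2-SVP in the gas phase. The next single point comes to a 42.8 kcal/mol barrier in electronic energy above the reactant at its lowest located minimum at B3LYP/6-31G(d)//B3LYP-D3(BJ)/def2-SVP in the gas phase. Two further single points use other functionals. The first of them brings a 43.7 kcal/mol barrier in electronic energy above the reactant at its lowest located minimum at ωB97X-D/def2-TZVP//B3LYP-D3(BJ)/def2-SVP in the gas phase. The second brings a 43.7 kcal/mol barrier in electronic energy above the reactant at its lowest located minimum at ωB97M-V/def2-TZVP//B3LYP-D3(BJ)/def2-SVP in the gas phase.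

What does each level give for the step as a whole, from one side of the arrow to the other? The geometry's own level opens the series with a reaction energy in electronic energy between the separate, relaxed molecules of the two sides at B3LYP-D3(BJ)/def2-SVP in the gas phase that comes to -15.9 kcal/mol. The change of basis set brings a reaction energy in electronic energy between the separate, relaxed molecules of the two sides at B3LYP-D3(BJ)/def2-TZVP//B3LYP-D3(BJ)/def2-SVP in the gas phase that comes to -14.4 kcal/mol. The next single point has a reaction energy in electronic energy between the separate, relaxed molecules of the two sides at B3LYP/6-31G(d)//B3LYP-D3(BJ)/def2-SVP in the gas phase that comes to -11.3 kcal/mol. Of the two other functionals, the first brings a reaction energy in electronic energy between the separate, relaxed molecules of the two sides at ωB97X-D/def2-TZVP//B3LYP-D3(BJ)/def2-SVP in the gas phase that comes to -14.8 kcal/mol. The second brings a reaction energy in electronic energy between the separate, relaxed molecules of the two sides at ωB97M-V/def2-TZVP//B3LYP-D3(BJ)/def2-SVP in the gas phase that comes to -14.3 kcal/mol.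

How far does each single point stand from the barrier of the geometry's own level? For the change of basis set, going from B3LYP-D3(BJ)/def2-SVP to B3LYP-D3(BJ)/def2-TZVP//B3LYP-D3(BJ)/def2-SVP, in electronic energy in the gas phase, moves the barrier, counted from the reactant at its lowest located minimum, by 0.4 kcal/mol, which counts as about the same. With the next single point, going from B3LYP-D3(BJ)/def2-SVP to B3LYP/6-31G(d)//B3LYP-D3(BJ)/def2-SVP, in electronic energy in the gas phase, moves the barrier, counted from the reactant at its lowest located minimum, by 0.7 kcal/mol, which counts as about the same. For the first of the two other functionals, going from B3LYP-D3(BJ)/def2-SVP to ωB97X-D/def2-TZVP//B3LYP-D3(BJ)/def2-SVP, in electronic energy in the gas phase, raises the barrier, counted from the reactant at its lowest located minimum, by 1.5 kcal/mol. For the second, going from B3LYP-D3(BJ)/def2-SVP to ωB97M-V/def2-TZVP//B3LYP-D3(BJ)/def2-SVP, in electronic energy in the gas phase, raises the barrier, counted from the reactant at its lowest located minimum, by 1.5 kcal/mol.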